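Take the structures as drawn, and ask what sits where: `Cl[c:2]1o[cH:7][cH:1][cH:9]1.O=C1C=C(Br)C(=O)[CH:6]=[CH:5]1>>O=C1C=C(Br)C(=O)[C@H:6]2[C@H:7]3O[C@:2](Cl)([CH:9]=[CH:1]3)[C@@H:5]12`. On the ring with the oxygen, C2 carries the chlorine and is bonded to that ring oxygen. C7 carries a hydrogen and is bonded to the same oxygen. On the other ring, C5 and C6 each carry a hydrogen, and each stands next to a carbonyl carbon. The bromine sits on neither of them: it stands on the other ring double bond, on the carbon next to the carbonyl carbon that is bonded to C6.

What has to change? Two bonds form, C2-C5 and C7-C6. C9-C1 rises to a double bond. C2-C9 drops to a single bond, C1-C7 drops to a single bond and C5-C6 drops to a single bond.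

The step drawn here, read from left to right, is a Diels-Alder reaction.

The saddle point and the minima on both sides were optimised at B3LYP-D3(BJ)/def2-SVP. At the saddle point the reacting atoms form a ring of six atoms, and the shape is exo. Every other level is a single point on those structures. A sceptic then has to ask three things. How high is the barrier at the level of the geometry? What does each other level give? And how large, and of which sign, is each difference?

The setting, unless another is named: electronic energy, B3LYP-D3(BJ)/def2-SVP, the gas phase, with a barrier measured from the separated molecules. For the level that optimised the structures, the calculation finds a barrier that comes to 12.2 kcal/mol in electronic energy above the separated molecules at B3LYP-D3(BJ)/def2-SVP in the gas phase. What comes from the next level along? A single point there yields a barrier that comes to 23.1 kcal/mol in electronic energy above the separated molecules at B3LYP/def2-SVP//B3LYP-D3(BJ)/def2-SVP in the gas phase. With another basis set, the answer is a barrier that comes to 11.8 kcal/mol in electronic energy above the separated molecules at B3LYP-D3(BJ)/6-31G(d)//B3LYP-D3(BJ)/def2-SVP in the gas phase. The remaining level returns a barrier that comes to 15.4 kcal/mol in electronic energy above the separated molecules at ωB97M-V/def2-TZVP//B3LYP-D3(BJ)/def2-SVP in the gas phase.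

Now the two sides of the step. What lies between the relaxed molecules at the level of the geometry? That level has a reaction energy of -7.7 kcal/mol in electronic energy between the separate, relaxed molecules of the two sides at B3LYP-D3(BJ)/def2-SVP in the gas phase. Next stands a reaction energy of 2.8 kcal/mol in electronic energy between the separate, relaxed molecules of the two sides at B3LYP/def2-SVP//B3LYP-D3(BJ)/def2-SVP in the gas phase. Another basis set brings a reaction energy of -9.2 kcal/mol in electronic energy between the separate, relaxed molecules of the two sides at B3LYP-D3(BJ)/6-31G(d)//B3LYP-D3(BJ)/def2-SVP in the gas phase. The remaining level supplies a reaction energy of -13.1 kcal/mol in electronic energy between the separate, relaxed molecules of the two sides at ωB97M-V/def2-TZVP//B3LYP-D3(BJ)/def2-SVP in the gas phase.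

What is the difference in the barrier when the basis set stays as it was in the optimisation? With B3LYP-D3(BJ)/def2-SVP as the reference, B3LYP/def2-SVP//B3LYP-D3(BJ)/def2-SVP gives a barrier, counted from the separated molecules, that is 10.9 kcal/mol higher, in electronic energy in the gas phase. And when the basis set is what changes? With B3LYP-D3(BJ)/def2-SVP as the reference, B3LYP-D3(BJ)/6-31G(d)//B3LYP-D3(BJ)/def2-SVP moves the barrier, counted from the separated molecules, by no more than 0.4 kcal/mol, in electronic energy in the gas phase: the two values count as about the same. What remains to ask of the level that differs in both its name and its basis set? With B3LYP-D3(BJ)/def2-SVP as the reference, ωB97M-V/def2-TZVP//B3LYP-D3(BJ)/def2-SVP gives a barrier, counted from the separated molecules, that is 3.2 kcal/mol higher, in electronic energy in the gas phase.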